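This case is a cycloaddition between two partners, each with two reacting ends. In the nitrile sulfide `c1ccc([C:5]#[N+:1][S-:8])cc1` a phenyl ring sits on C5, N1 stands between C5 and S8, and the formal charges are drawn on N1 and S8. The alkene `Fc1c(F)c(F)c([CH:7]=[CH2:9])c(F)c1F` has two reacting carbons of different kind: C7 bears a pentafluorophenyl ring and one hydrogen, whereas C9 is a bare methylene end. Either end of the three-atom chain can meet either end of the double bond, and two pairings are possible.

On one path, the substituted carbon at carbon path, drawn as `c1ccc([C:5]#[N+:1][S-:8])cc1.Fc1c(F)c(F)c([CH:7]=[CH2:9])c(F)c1F>>Fc1c(F)c(F)c([C@@H:7]2[C:5](c3ccccc3)=[N:1][S:8][CH2:9]2)c(F)c1F`, C5-C7 forms and S8-C9 forms. The phenyl-bearing carbon and the ring-bearing carbon end up as neighbours in the product, and the methylene end is bound to sulfur. On the other path, the substituted carbon at sulfur path, drawn as `c1ccc([C:5]#[N+:1][S-:8])cc1.Fc1c(F)c(F)c([CH:7]=[CH2:9])c(F)c1F>>Fc1c(F)c(F)c([C@H:7]2[S:8][N:1]=[C:5](c3ccccc3)[CH2:9]2)c(F)c1F`, C5-C9 forms and S8-C7 forms. Here the methylene end stands between C5 and C7, and the pentafluorophenyl ring sits on the carbon bound to sulfur. Each product holds a five-membered ring. On both paths C7-C9 drops to a single bond, and C5-N1 is drawn triple in the reactant and double in the product. The paths differ only in the partner that each end of the chain receives.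

What might the structures alone suggest? The forecaster reasoned that the frontier orbitals would be larger on C9 and would pair S8 with C9 and C5 with C7. It judged that this preference would be weak because the fluorinated ring would twist out of line with the double bond. The forecaster thought that the same ring would take up much room at C7. It reasoned that the long bond from sulfur would keep S8 clear of that ring. The forecaster argued that the opposite pairing would push the phenyl ring on C5 against the ring on C7. The forecaster expected that the substituted carbon at sulfur path would have the lower barrier, and it guessed a definite gap between the two barriers.

The level is ωB97M-V/def2-TZVP//B3LYP-D3(BJ)/def2-SVP in the gas phase, the energies are given in electronic energy and a barrier is counted from the separated molecules, unless something else is named. The blind forecast that the substituted carbon at sulfur path would have the lower barrier does not hold: the barrier in electronic energy above the separated molecules at ωB97M-V/def2-TZVP//B3LYP-D3(BJ)/def2-SVP in the gas phase on the substituted carbon at sulfur path, 6.5 kcal/mol, is higher than that on the substituted carbon at carbon path, 4.5 kcal/mol. For the size of the gap, the blind forecast of 2.0 kcal/mol for the gap by which the substituted carbon at sulfur path would lie below the other, both barriers taken in electronic energy above the separated molecules at ωB97M-V/def2-TZVP//B3LYP-D3(BJ)/def2-SVP in the gas phase, came out 4.0 kcal/mol too large.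

Between the two paths, the barrier in electronic energy above the separated molecules at ωB97M-V/def2-TZVP//B3LYP-D3(BJ)/def2-SVP in the gas phase of the substituted carbon at sulfur path lies 2.0 kcal/mol above that of the substituted carbon at carbon path. The levels tried differ in the path they name, and at ωB97M-V/def2-TZVP the substituted carbon at carbon path is favoured over the substituted carbon at sulfur path, of the paths computed.

How far have the new bonds come at each transition state? Bond orders are Wiberg bond orders in the IAO basis, at B3LYP-D3(BJ)/def2-SVP. The transition state is early in both paths. Taking the bonds one path at a time, C5-C7 has made 30% of its change in bond order at the transition state of the substituted carbon at carbon path, and S8-C9 has made 40% of its change in bond order. For the pairing of S8 with C7, C5-C9 has made 30% of its change in bond order at the transition state of the substituted carbon at sulfur path, and S8-C7 has made 22% of its change in bond order. Set side by side, the mean share of their change in bond order that the two forming bonds have made at the transition state of the substituted carbon at carbon path, 35%, is larger than that at the transition state of the substituted carbon at sulfur path, 26%. The balance between the two forming bonds within each transition state is a separate matter: the synchronicity at the transition state of the substituted carbon at carbon path, 0.85, and that at the transition state of the substituted carbon at sulfur path, 0.84, are about the same.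

Where the two paths end, the reaction energy in electronic energy between the separate, relaxed molecules of the two sides at ωB97M-V/def2-TZVP//B3LYP-D3(BJ)/def2-SVP in the gas phase on the substituted carbon at carbon path, -50.4 kcal/mol, and that on the substituted carbon at sulfur path, -50.9 kcal/mol, are about the same. One further comparison concerns the level on which the geometries were optimised: the barrier in electronic energy above the separated molecules at B3LYP-D3(BJ)/def2-SVP in the gas phase on the substituted carbon at carbon path, 1.0 kcal/mol, and that on the substituted carbon at sulfur path, 1.5 kcal/mol, are about the same.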